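The forecaster had the structures, the bonds that change, the level and the medium before it; the numbers of the calculation lay outside its view. The reactant, `C[C@:1]1([Si](C)(C)C)[CH2:8][C:7](=O)[O:4]1`, is a four-membered ring holding one oxygen atom. Going round it, C1 is bonded to O4, O4 to C7, C7 to C8 and C8 back to C1. C1 bears a methyl group and a trimethylsilyl group, and C7 bears the carbonyl oxygen outside the ring. The bonds C8-C1 and O4-C7, on opposite sides of the ring, break. C8-C7 rises to a double bond, and C1-O4 rises to a double bond. The fragments are the acylsilane `CC(=O)[Si](C)(C)C` and the ketene `C=C=O`.

The forecaster pictured a concerted thermal fragmentation of the ring. It reasoned that both bonds would have to lengthen considerably before the new carbonyl and cumulene π systems could compensate. It argued that the geometry of the four-centre change should also force charge separation. A high barrier was therefore expected. The forecaster judged that opening the ring would do little for the electronic barrier. The forecaster thought that the trimethylsilyl group should weaken C8-C1 somewhat. It expected the ester linkage to make O4-C7 the more reluctant bond to stretch. The carbon-carbon bond should therefore stretch considerably, and the carbon-oxygen bond should remain only moderately beyond its reactant value. Both bonds would then be substantially but not fully broken, and the new π bonds would be only partly formed. The forecaster concluded that the transition state should be central.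

The calculation locates a saddle point with a single imaginary frequency of 314i cm-1, and the path has a single stage. The ring starts with C8-C1 measuring 1.55 Å at the reactant end of the path, and the saddle point has C8-C1 measuring 2.44 Å at the transition state. The forecast of 2.20 Å for C8-C1 came out 0.24 Å too short. The bond across the ring goes from O4-C7 measuring 1.36 Å at the reactant end of the path to O4-C7 measuring 1.56 Å at the transition state. The forecast of 1.90 Å for O4-C7 came out 0.34 Å too long. The vibration that crosses the saddle point engages both bonds. Of the stretching of the two breaking bonds in the imaginary mode, C8-C1 makes up 60%.

The bond orders are of Wiberg's kind, in the IAO basis and the charges are IAO charges, at B3LYP-D3(BJ)/def2-SVP. How far has each bond come? The bond order of C8-C1 at the transition state, 0.31, is smaller than that of O4-C7, 0.68. The two ring bonds that remain carry a bond order of 1.34 for C8-C7 at the transition state and a bond order of 1.35 for C1-O4. Taken bond by bond, C8-C1 stands at 68% of its change in bond order, and O4-C7 stands at 37% of its change in bond order. The two ruptures are related by a synchronicity of 0.70 at the transition state. The two breaking bonds have made 52% of their change in bond order on average at the transition state. The blind forecast that the transition state would be central holds: the transition state is central.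

What remains is the energy of the step. The level is ωB97M-V/def2-TZVP//B3LYP-D3(BJ)/def2-SVP in the gas phase and the energies are given in electronic energy, unless something else is named; a barrier is counted from the reactant at its lowest located minimum. The fragmentation comes with a reaction energy of 33.0 kcal/mol in electronic energy between the separate, relaxed molecules of the two sides at ωB97M-V/def2-TZVP//B3LYP-D3(BJ)/def2-SVP in the gas phase. For the saddle point the calculation gives a barrier in electronic energy above the reactant at its lowest located minimum at ωB97M-V/def2-TZVP//B3LYP-D3(BJ)/def2-SVP in the gas phase that comes to 54.2 kcal/mol. The blind forecast of 48.0 kcal/mol for the barrier in electronic energy above the reactant at its lowest located minimum at ωB97M-V/def2-TZVP//B3LYP-D3(BJ)/def2-SVP in the gas phase came out 6.2 kcal/mol too low.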